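How high is the barrier for this silyl move, and how far does the number depend on the level of theory?

Let us start from the drawing: `CC[C:2](=[O:1])/[C:3](c1ccccn1)=[C:5](/C)[O:6][SiH3:9]>>CC/[C:2]([O:1][SiH3:9])=[C:3](\c1ccccn1)[C:5](C)=[O:6]`. On the left, Si9 sits on O6, and O6 sits on C5, which also carries a methyl group. C5 is double-bonded to C3. C3 carries a pyridine ring and is joined to C2, which carries an ethyl group and a double bond to O1. On the right, Si9 sits on O1. So the O1-Si9 bond forms and the O6-Si9 bond breaks in the same step. C2-C3 rises to a double bond and C5-O6 rises to a double bond, while O1-C2 drops to a single bond and C3-C5 drops to a single bond. As drawn, from left to right, this step is a 1,5-shift of a silyl group between the two oxygens of a silyl enol ether of a 1,3-dicarbonyl compound.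

The saddle point and the minima on both sides were optimised at B3LYP-D3(BJ)/def2-SVP in gas phase, and each further level is a single point on those geometries. How high does the saddle point stand above the reactant? What separates the two sides in energy? How far do those numbers shift when the level changes?

Energies are given in electronic energy at B3LYP-D3(BJ)/def2-SVP in the gas phase, unless something else is named, and a barrier is counted from the reactant at its lowest located minimum. The calculation finds a 4.7 kcal/mol barrier in electronic energy above the reactant at its lowest located minimum at B3LYP-D3(BJ)/def2-SVP in the gas phase. Beside it stands a reaction energy in electronic energy between the separate, relaxed molecules of the two sides at B3LYP-D3(BJ)/def2-SVP in the gas phase that comes to 0.1 kcal/mol.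

Now take the dispersion term away. The step then has a 5.2 kcal/mol barrier in electronic energy above the reactant at its lowest located minimum at B3LYP/def2-SVP//B3LYP-D3(BJ)/def2-SVP in the gas phase. For the two sides there is a reaction energy in electronic energy between the separate, relaxed molecules of the two sides at B3LYP/def2-SVP//B3LYP-D3(BJ)/def2-SVP in the gas phase that comes to 0.8 kcal/mol. At B3LYP-D3(BJ)/def2-SVP, in electronic energy, the D3(BJ) dispersion term moves the barrier, counted from the reactant at its lowest located minimum, by 0.5 kcal/mol, which counts as about the same.

Next, keep the dispersion term and change the basis set. This gives a 3.9 kcal/mol barrier in electronic energy above the reactant at its lowest located minimum at B3LYP-D3(BJ)/6-31G(d)//B3LYP-D3(BJ)/def2-SVP in the gas phase. The two sides come with a reaction energy in electronic energy between the separate, relaxed molecules of the two sides at B3LYP-D3(BJ)/6-31G(d)//B3LYP-D3(BJ)/def2-SVP in the gas phase that comes to -0.2 kcal/mol. In electronic energy in the gas phase, the change from B3LYP-D3(BJ)/def2-SVP to B3LYP-D3(BJ)/6-31G(d)//B3LYP-D3(BJ)/def2-SVP moves the barrier, counted from the reactant at its lowest located minimum, by 0.8 kcal/mol, which counts as about the same.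

Three further levels remain, each with its own functional and basis set. The first has a 3.9 kcal/mol barrier in electronic energy above the reactant at its lowest located minimum at PBE0-D3(BJ)/def2-TZVP//B3LYP-D3(BJ)/def2-SVP in the gas phase. Its companion for the two sides is a reaction energy in electronic energy between the separate, relaxed molecules of the two sides at PBE0-D3(BJ)/def2-TZVP//B3LYP-D3(BJ)/def2-SVP in the gas phase that comes to 0.0 kcal/mol. In electronic energy in the gas phase, the change from B3LYP-D3(BJ)/def2-SVP to PBE0-D3(BJ)/def2-TZVP//B3LYP-D3(BJ)/def2-SVP moves the barrier, counted from the reactant at its lowest located minimum, by 0.8 kcal/mol, which counts as about the same.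

The second has a 6.4 kcal/mol barrier in electronic energy above the reactant at its lowest located minimum at M06-2X/6-311+G(d,p)//B3LYP-D3(BJ)/def2-SVP in the gas phase. With it goes a reaction energy in electronic energy between the separate, relaxed molecules of the two sides at M06-2X/6-311+G(d,p)//B3LYP-D3(BJ)/def2-SVP in the gas phase that comes to 0.1 kcal/mol. In electronic energy in the gas phase, the change from B3LYP-D3(BJ)/def2-SVP to M06-2X/6-311+G(d,p)//B3LYP-D3(BJ)/def2-SVP raises the barrier, counted from the reactant at its lowest located minimum, by 1.7 kcal/mol.

The third has a 4.9 kcal/mol barrier in electronic energy above the reactant at its lowest located minimum at ωB97M-V/def2-TZVP//B3LYP-D3(BJ)/def2-SVP in the gas phase. For the two sides it has a reaction energy in electronic energy between the separate, relaxed molecules of the two sides at ωB97M-V/def2-TZVP//B3LYP-D3(BJ)/def2-SVP in the gas phase that comes to 0.0 kcal/mol. In electronic energy in the gas phase, the change from B3LYP-D3(BJ)/def2-SVP to ωB97M-V/def2-TZVP//B3LYP-D3(BJ)/def2-SVP moves the barrier, counted from the reactant at its lowest located minimum, by 0.2 kcal/mol, which counts as about the same.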